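I read the drawing first. The reactant `CC(C)[C:1]1=[CH:3][C@H:7](C)[O:6][C:9](=O)[CH2:4]1` is a ring of six atoms. An isopropyl group sits on C1. A methyl group sits on C7, and C7 is bonded to the ring oxygen O6. C3 carries one hydrogen and stands between C1 and C7. C9 bears a carbonyl oxygen. C4 is a methylene group between C9 and C1. That is all I need from the substituents.

I write the step out in full: `CC(C)[C:1]1=[CH:3][C@H:7](C)[O:6][C:9](=O)[CH2:4]1>>CC(C)[C:1](/[CH:3]=[CH:7]/C)=[CH2:4].O=[C:9]=[O:6]`.

The step drawn here, read from left to right, is a retro-hetero-Diels-Alder loss of carbon dioxide from a 3,6-dihydro-2-pyranone to a diene.

Now I list the bonds. C4-C9 breaks. C7-O6 breaks. That makes two bonds lost. No new bond joins atoms that were apart. C4-C1 rises to a double bond. C3-C7 rises to a double bond. O6-C9 rises to a double bond. C1-C3 drops to a single bond. So the four carbons C4, C1, C3 and C7 stay in one chain, as the diene `[CH2:4]=[C:1](/[CH:3]=[CH:7]/C)C(C)C`. C1 keeps its isopropyl group and C7 keeps its methyl group. O6 and C9 leave with the carbonyl oxygen as `O=C=O`. I am settled on the bookkeeping.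

What would one expect from the structures alone? I take the forecaster's reasoning in order. The forecaster reasoned that the same electron shift would couple both cleavages. It concluded that the path would run in one stage through a single transition state. The forecaster argued that the barrier would have to pay for two broken bonds. It thought that the products would not be greatly stabilized against the reactant. From this it guessed a figure for the barrier.

The two breaks were expected to come out of step. The forecaster reasoned that C7-O6 would be the weaker and more polar bond. It thought that C7 would accommodate positive charge well, with its methyl group and its growing allylic character. It assumed that C4-C9 would give way only once the fragment at C9 was free to become carbon dioxide. So C7-O6 should run ahead, and C4-C9 should trail it in the same stage. The forecaster judged that the transition state would lie roughly midway along the path, with both bonds partly broken.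

That is the forecast. Now I need conventions before I walk the path. Unless something else is named, an energy here is an electronic energy at B3LYP-D3(BJ)/def2-SVP in the gas phase, and a barrier is counted from the minimum at the reactant end of the path. I need a measure for the bonds as well. By bond order is meant the Wiberg bond order in the IAO basis.

I start at the reactant end and look at the two ring bonds that must break. At 4% of the stretch of the path in which the bonds change the electronic energy at B3LYP-D3(BJ)/def2-SVP in the gas phase is 13.6 kcal/mol above the minimum at the reactant end of the path, with C4-C9 at 1.52 Å (bond order 0.94), C7-O6 at 1.64 Å (0.80).

Next I go to the top of the path. Where does the transition state lie? The transition state comes at 53% of the stretch of the path in which the bonds change. The blind forecast that the transition state would be central holds: judged by how far the bond changes have come, the transition state is central.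

How high is that top? The climb comes to a barrier of 32.9 kcal/mol in electronic energy above the minimum at the reactant end of the path at B3LYP-D3(BJ)/def2-SVP in the gas phase. The second level stands right beside it, with a barrier of 39.0 kcal/mol in electronic energy above the minimum at the reactant end of the path at ωB97M-V/def2-TZVP//B3LYP-D3(BJ)/def2-SVP in the gas phase. On the height, the blind forecast of 36.0 kcal/mol for the barrier in electronic energy above the minimum at the reactant end of the path at B3LYP-D3(BJ)/def2-SVP in the gas phase was 3.1 kcal/mol too high.

Do the two bonds change together or one after the other? I take each bond on its own. C7-O6 reaches half of its change at 36% of the stretch of the path in which the bonds change. C4-C9 reaches half of its change at 65% of that stretch. C7-O6 is further along than C4-C9 at the transition state. The blind forecast that C7-O6 would change before C4-C9 along the path holds: along the path C7-O6 changes before C4-C9.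

I go past the top now and look at the same two bonds again. At 76% of the stretch of the path in which the bonds change the electronic energy at B3LYP-D3(BJ)/def2-SVP in the gas phase is 27.7 kcal/mol above the minimum at the reactant end of the path, with C4-C9 at 2.04 Å (bond order 0.30), C7-O6 at 2.44 Å (0.06).

The point at 76% of that stretch is not the path's end: its energy stands 26.6 kcal/mol above the minimum at the product end of the path. The calculation gives a reaction energy of 1.1 kcal/mol in electronic energy between the minima at the two ends of the path at B3LYP-D3(BJ)/def2-SVP in the gas phase.

How many stages does the path have? The blind forecast that the path would run in one stage holds: the path has a single stage.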